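Bonds to make and break in `C=[CH:4][CH:7](O)[CH:8](N)[CH:2]=O>>N/[CH:8]=[CH:7]/O.C=[CH:4][CH:2]=O`: C2-C4 forms, C7-C4 breaks, C8-C2 breaks, and C7-C8 rises to a double bond. Steps of two public data sets, computed anew, with the same pattern of forming, breaking and order-changing bonds between the same elements make up its class.

Keep the atoms straight. The reactant `C=[CH:4][CH:7](O)[CH:8](N)[CH:2]=O` is a neutral open chain of five carbons, with no ring as drawn. Going along the chain: an unlabelled methylene end, C4, C7, C8, C2. The methylene carbon and C4 share a carbon-carbon double bond, so C4 is the inner carbon of a vinyl group, with one hydrogen. C2 is an aldehyde carbon: one hydrogen and a double bond to oxygen. C7 and C8 are the two saturated carbons in the middle of the chain, each with one hydrogen. C7 bears a hydroxyl group and the vinyl group; C8 bears an amino group and the formyl group. Note the layout: the vinyl group and the formyl group sit on neighbouring carbons, and the four reacting atoms run C4, C7, C8, C2 along the chain.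

The heteroatoms stay out of the list of changes. The hydroxyl oxygen, the amino nitrogen and the carbonyl oxygen each keep their bonds, and no hydrogen changes its place. The vinyl double bond and the carbonyl double bond are drawn the same on both sides. At the saddle point, C2, C4, C7 and C8 form a ring of four atoms.

One molecule gives two. The new C2-C4 bond puts the vinyl group directly on the formyl carbon, which makes propenal, `C=CC=O`. The other product, `N/[CH:8]=[CH:7]/O`, has the new double bond between C7, bearing the hydroxyl group, and C8, bearing the amino group.

On geometries from B3LYP-D3(BJ)/def2-SVP throughout: electronic energies in the gas phase, with barriers from the minimum at the reactant end of the path. This step's barrier reads 76.4 kcal/mol at M06-2X/def2-TZVP and 76.5 kcal/mol at ωB97M-V/def2-TZVP, a move by +0.1 kcal/mol. For that change the class's median is +0.6 kcal/mol over 413 steps computed alike; eight of ten lie between -0.9 kcal/mol and +1.7 kcal/mol; this step lies inside that span. A next step of this class computed alike: its barrier at M06-2X/def2-TZVP plus the class's median, give or take 1.5 kcal/mol, is what to expect at ωB97M-V/def2-TZVP: it held in eight of ten or more of these steps. For this step too the sum came within the allowance: 77.0 kcal/mol, 0.5 kcal/mol from its barrier at ωB97M-V/def2-TZVP; with nothing added the two barriers lie 0.1 kcal/mol apart; this step is one of the 413 steps counted.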